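Take the step as drawn, `Cl[C:2]1=[CH:5][CH2:7]O[CH2:8]1>>Cl[c:2]1[cH:5][cH:7]o[cH:8]1.[H][H]`, and read off what sits on and next to its reacting atoms. As drawn, from left to right, this step is a loss of dihydrogen from a five-membered ring (a 1,4-elimination across the ring). What is the starting molecule? It is `Cl[C:2]1=[CH:5][CH2:7]O[CH2:8]1`, a dihydrofuran: a five-membered ring of four carbons and one oxygen, carrying a chlorine. The chlorine sits on C2. C2 is double-bonded to C5, and C5 bears one hydrogen. Which atoms give up hydrogen? You want C7 and C8, the two ring carbons bonded to the oxygen. Both are methylene carbons, with two hydrogens each as drawn. H7 is one of the pair on C7, and H8 is one of the pair on C8. What are their other neighbours? C7 has C5 beside it, the alkene carbon that bears hydrogen, and C8 has C2 beside it, the alkene carbon that bears the chlorine. The oxygen stands between C7 and C8. Now count the bonds. Two bonds break and one forms, and three ring bonds change their order. H7-C7 breaks and C8-H8 breaks. H7-H8 forms, and this new bond makes dihydrogen, `[H][H]`. Inside the ring, C7-C5 rises to a double bond, C2-C8 rises to a double bond, and C5-C2 drops to a single bond. The ring bonds to oxygen and the bond to chlorine stand as drawn. What do you have at the end? A furan ring, `Cl[c:2]1[cH:5][cH:7]o[cH:8]1`, with its chlorine on C2 and one hydrogen on each of C5, C7 and C8. On geometries from B3LYP-D3(BJ)/def2-SVP throughout: electronic energies in the gas phase, with barriers from the reactant at its lowest located minimum. Between B3LYP-D3(BJ)/def2-SVP and B3LYP-D3(BJ)/def2-TZVP this step's barrier moves by +1.7 kcal/mol: from 52.6 kcal/mol to 54.3 kcal/mol. Its class, 149 steps computed alike, has a median of +0.9 kcal/mol for that change, with eight of ten from +0.3 kcal/mol to +1.7 kcal/mol: this step lies at the upper edge of that span. A next step of this class computed alike: its barrier at B3LYP-D3(BJ)/def2-SVP plus the class's median, give or take 0.8 kcal/mol, is what to expect at B3LYP-D3(BJ)/def2-TZVP: it held in eight of ten or more of these steps. Held against this step: the sum, 53.5 kcal/mol, lies 0.8 kcal/mol from the barrier at B3LYP-D3(BJ)/def2-TZVP, 54.3 kcal/mol: inside the allowance.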